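The bonds to be made and broken are read off the labelled reaction `Clc1cccc([N:3]=[N+:7]=[N-:2])c1.C[C:1]1=[CH:4]C1>>C[C@@:1]12C[C@@H:4]1[N:2]=[N:7][N:3]2c1cccc(Cl)c1`. The step drawn here, read from left to right, is a 1,3-dipolar cycloaddition of an azide to an alkene. The azide is a chain of three nitrogen atoms on an aromatic ring. N3 is bonded to a ring carbon of the chlorophenyl group and carries a double bond to N7; N7 bears the formal positive charge and a double bond to N2; N2, the terminal atom, bears the formal negative charge and no substituent. The chlorine stands meta to the azide group on the benzene ring. The alkene is a cyclopropene: C1 and C4 are joined by the double bond of a three-membered ring, and the third ring atom is an unlabelled methylene carbon bonded to both. C1 bears a methyl group and no hydrogen, while C4 bears one hydrogen. N3-C1 forms between the aryl-bearing nitrogen of the azide and the methyl-bearing alkene carbon. N2-C4 forms between the terminal nitrogen and the alkene carbon that holds the hydrogen. No bond breaks outright: N3-N7 drops to a single bond, and C1-C4 drops to a single bond. The product is bicyclic, with a new five-membered ring of C1, C4, N2, N7 and N3 sharing the C1-C4 bond with the three-membered ring. In the new ring a double bond joins N2 and N7, and N3 bears the chlorophenyl group. Counted from the separated molecules: electronic energies, gas phase, geometries from B3LYP-D3(BJ)/def2-SVP throughout. At M06-2X/def2-TZVP this step's barrier is 17.6 kcal/mol, at ωB97M-V/def2-TZVP 14.8 kcal/mol: a move by -2.8 kcal/mol. The class's own record, 443 steps computed alike: a median move of -2.4 kcal/mol, eight of ten from -2.7 kcal/mol to -1.9 kcal/mol: this step lies under the lower end of that span. The barrier at M06-2X/def2-TZVP with the class's median added came within 0.5 kcal/mol of the barrier at ωB97M-V/def2-TZVP in eight of ten or more of these steps: allow for as much on a next step of the class. This step's own sum, 15.2 kcal/mol, misses its barrier at ωB97M-V/def2-TZVP by 0.4 kcal/mol: within the allowance.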